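`C[C:3](/[CH:1]=[N:8]/c1ccc(OC(F)(F)F)cc1)=[N+:5]=[N-:9]`

The diazo carbon C3 in `C[C:3](/[CH:1]=[N:8]/c1ccc(OC(F)(F)F)cc1)=[N+:5]=[N-:9]` carries a methyl group and is bonded to C1, the imine carbon. The imine nitrogen N8 on C1 bears a benzene ring with a trifluoromethoxy group in the para position. The diazo unit runs from C3 through N5, which carries a formal positive charge, to the terminal N9, which carries a formal negative charge. The product is `C[c:3]1[cH:1][n:8](-c2ccc(OC(F)(F)F)cc2)[n:9][n:5]1`, with a five-membered ring that holds three nitrogen atoms. The new bond is N8-N9. As drawn, from left to right, this step is a ring closure of an alpha-diazoimine to a 1,2,3-triazole.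

The forecaster pictured six delocalised electrons over the imine and the diazo unit closing the ring. The forecaster reasoned that the lone pair of N8 would reach the diazo terminus once the C1-C3 bond rotated. The climb should need mostly alignment and the onset of the new bond at long range. The forecaster argued that the trifluoromethoxy aryl group would reduce the donating power of N8, and that this should raise the barrier slightly. The energy of reaction was expected to come from a charge-separated diazo unit becoming a stable aromatic ring with a new nitrogen-nitrogen sigma bond. The forecaster thought the electron-poor aryl group would temper that gain slightly.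

For the numbers that answer these questions, barriers are counted from the minimum at the reactant end of the path; unless something else is named they are given in electronic energy, in the gas phase, at ωB97M-V/def2-TZVP//B3LYP-D3(BJ)/def2-SVP. With the geometries held fixed, the barrier in electronic energy above the minimum at the reactant end of the path in the gas phase, always with the saddle point and the minima on both sides as optimised at B3LYP-D3(BJ)/def2-SVP, comes to 6.8 kcal/mol at B3LYP-D3(BJ)/def2-SVP, 10.8 kcal/mol at M06-2X/6-311+G(d,p), 8.3 kcal/mol at ωB97X-D/def2-SVP and 9.1 kcal/mol at ωB97M-V/def2-TZVP. On the height of the climb, the blind forecast of 9.0 kcal/mol for the barrier in electronic energy above the minimum at the reactant end of the path at ωB97M-V/def2-TZVP//B3LYP-D3(BJ)/def2-SVP in the gas phase was 0.1 kcal/mol too low, which counts as a hit. Two of these values can also be stated as shifts. In the first case, set against B3LYP-D3(BJ)/def2-SVP, M06-2X/6-311+G(d,p)//B3LYP-D3(BJ)/def2-SVP raises the barrier, counted from the minimum at the reactant end of the path, by 4.0 kcal/mol, both in electronic energy in the gas phase. In the second, set against B3LYP-D3(BJ)/def2-SVP, ωB97X-D/def2-SVP//B3LYP-D3(BJ)/def2-SVP raises the barrier, counted from the minimum at the reactant end of the path, by 1.5 kcal/mol, both in electronic energy in the gas phase.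

The path ends in the triazole. The step has a -25.4 kcal/mol reaction energy in electronic energy between the minima at the two ends of the path at ωB97M-V/def2-TZVP//B3LYP-D3(BJ)/def2-SVP in the gas phase. The blind forecast of -23.0 kcal/mol for the reaction energy in electronic energy between the minima at the two ends of the path at ωB97M-V/def2-TZVP//B3LYP-D3(BJ)/def2-SVP in the gas phase was 2.4 kcal/mol too high. The calculation also gives a -20.3 kcal/mol reaction energy in electronic energy between the minima at the two ends of the path at B3LYP-D3(BJ)/def2-SVP in the gas phase.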